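On seeing the two structures, the forecaster thought of the ends that should meet. The step is drawn as `[CH2:1]=[N+:4]=[N-:6].FC(F)[C:3]#[CH:2]>>FC(F)[C:3]1=[CH:2][N:6]=[N:4][CH2:1]1`. As drawn, from left to right, this step is a 1,3-dipolar cycloaddition of a diazo compound to an alkyne. Partner A is `[CH2:1]=[N+:4]=[N-:6]`, which bears C1, N4 and N6, and partner B is `[CH:2]#[C:3]C(F)F`, which bears C2 and C3.

Reading the drawing is easy enough. Two bonds form: C1-C3 and N6-C2. C3 carries the difluoromethyl group and C2 carries a hydrogen, and both substituents stay where they are. N4 sits between C1 and N6 in the chain of partner A. In the product, C1-N4 drops to a single bond and the triple bond C3-C2 has become a double bond. The new ring has five atoms: C1, N4, N6, C2 and C3.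

The forecaster reasoned that C1 should be the nucleophilic end of the dipole, with the largest share of the highest filled orbital. It expected the difluoromethyl group to lower the empty orbital of the alkyne. It also expected the largest coefficient of that empty orbital to sit on the unsubstituted carbon C2. The drawing pairs C1 with the substituted carbon C3. The forecaster judged this pairing to be a mismatch, since C3 should be the weaker electrophile of the two alkyne carbons. The forecaster concluded that both new bonds should form in the same transition state, though unequally. It expected C1-C3 to be somewhat shorter than N6-C2 at that point.

For the height of the barrier, the forecaster judged the pull of the difluoromethyl group to be inductive and weaker than that of a carbonyl or cyano group. It reasoned that the barrier in free energy should sit above the electronic one after the thermal correction. The forecaster expected an early transition state because the step should release a great deal of free energy. It also reasoned that both forming bonds should still be long next to their final values.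

Turning to the calculation, the orbitals of the separate partners come up for a look. The calculation places the HOMO of partner A at -6.1 eV at B3LYP-D3(BJ)/def2-SVP and the LUMO of partner B at -0.1 eV at B3LYP-D3(BJ)/def2-SVP. For the opposite pairing it places the HOMO of partner B at -8.5 eV at B3LYP-D3(BJ)/def2-SVP and the LUMO of partner A at -1.4 eV at B3LYP-D3(BJ)/def2-SVP. The gap from the HOMO of partner B to the LUMO of partner A at B3LYP-D3(BJ)/def2-SVP, 7.1 eV, is larger than the gap from the HOMO of partner A to the LUMO of partner B at B3LYP-D3(BJ)/def2-SVP, 6.0 eV.

Next comes the saddle point itself, the structure a chemist wants to draw. The optimised geometry has a C1-C3 distance of 2.21 Å at the transition state. The forecast of 2.20 Å for C1-C3 turned out 0.01 Å too short, which counts as a hit. On the nitrogen side, the same structure has an N6-C2 distance of 2.39 Å. The forecast of 2.40 Å for N6-C2 turned out 0.01 Å too long, which counts as a hit. In the finished ring, the calculation has a C1-C3 distance of 1.49 Å at the product end of the path and an N6-C2 distance of 1.43 Å.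

A ruler tells one part of the story, and electron counts tell another. By bond order is meant the Wiberg bond order in the IAO basis, by charge the IAO charge, at B3LYP-D3(BJ)/def2-SVP. The saddle point has C1-C3 with a bond order of 0.31 at the transition state and N6-C2 with a bond order of 0.24. The bonds that the partners bring along show C1-N4 with a bond order of 1.33, C3-C2 with a bond order of 2.56 and N4-N6 with a bond order of 2.32. C1-C3 stands at 30% of its change in bond order, and N6-C2 stands at 21% of its change in bond order. On average the two forming bonds stand at 25% of their change in bond order. The blind forecast that the transition state would be early holds: the transition state is early.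

Energies come at the end. Unless something else is named, barriers are counted from the complex of the two partners and given in free energy (harmonic, 1 M), in the gas phase, at ωB97M-V/def2-TZVP//B3LYP-D3(BJ)/def2-SVP. For the step as a whole, the calculation gives a -49.7 kcal/mol reaction energy at ωB97M-V/def2-TZVP//B3LYP-D3(BJ)/def2-SVP in the gas phase, in free energy (harmonic, 1 M), between the minima at the two ends of the path.

The surroundings get a quick check before the barrier itself. Going from the gas phase to the SMD (solvation model based on density) continuum model of toluene at B3LYP-D3(BJ)/def2-SVP, in electronic energy, moves the barrier, counted from the separated molecules, by 0.0 kcal/mol: the two values count as about the same. Going from the gas phase to the SMD (solvation model based on density) continuum model of acetonitrile at B3LYP-D3(BJ)/def2-SVP, in electronic energy, moves the barrier, counted from the separated molecules, by 0.8 kcal/mol: the two values count as about the same. Going from the gas phase to a conductor-like polarizable continuum model of acetonitrile at B3LYP-D3(BJ)/def2-SVP, in electronic energy, raises the barrier, counted from the separated molecules, by 1.9 kcal/mol.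

Now the climb itself, across five methods. Keeping the structures of the saddle point and of the minima on both sides as B3LYP-D3(BJ)/def2-SVP gave them, the barrier in free energy (harmonic, 1 M) above the complex of the two partners in the gas phase is 15.3 kcal/mol at B3LYP-D3(BJ)/def2-SVP, 14.2 kcal/mol at B3LYP-D3(BJ)/6-31G(d), 16.2 kcal/mol at M06-2X/6-31G(d), 17.3 kcal/mol at ωB97X-D/def2-SVP and 16.8 kcal/mol at ωB97M-V/def2-TZVP. The blind forecast of 20.0 kcal/mol for the barrier in free energy (harmonic, 1 M) above the complex of the two partners at ωB97M-V/def2-TZVP//B3LYP-D3(BJ)/def2-SVP in the gas phase turned out 3.2 kcal/mol too high.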